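The ring of atoms in which the bonds change can be traced in the labelled reaction `Fc1ccccc1/[CH:1]=[CH:2]/[CH2:8][O:5][C:7](C(Cl)(Cl)Cl)=[NH:4]>>Fc1ccccc1[C@H:1]([NH:4][C:7](C(Cl)(Cl)Cl)=[O:5])[CH:2]=[CH2:8]`. In the reactant `[NH:4]=[C:7]([O:5][CH2:8]/[CH:2]=[CH:1]/c1ccccc1F)C(Cl)(Cl)Cl` a chain of atoms runs N4, C7, O5, C8, C2, C1. N4 is double-bonded to C7, C7 is single-bonded to O5, O5 is single-bonded to the methylene carbon C8, C8 is single-bonded to C2, and C2 is double-bonded to C1. N4 and C1, the two ends of this chain, are unbonded in the reactant, and in the product `[CH2:8]=[CH:2][C@@H:1]([NH:4][C:7](=[O:5])C(Cl)(Cl)Cl)c1ccccc1F` they are bonded. O5 and C8 are bonded in the reactant and unbonded in the product. At the saddle point these six atoms make up the ring of the reacting atoms, and its shape is a chair.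

As drawn, from left to right, this step is a [3,3]-sigmatropic rearrangement of an allylic imidate to an amide (the Overman type).

N4-C1 forms, joining the nitrogen to the alkene carbon that carries the aryl group. O5-C8 breaks, parting the oxygen from the methylene carbon. The drawn orders of other bonds around the ring change in the same step. C7-O5 rises to a double bond, and N4-C7 drops to a single bond. C8-C2 rises to a double bond, and C2-C1 drops to a single bond. The carbon-oxygen double bond of the amide thus stands at C7, and the new alkene stands at the far end of the chain from the nitrogen.

The groups at the reacting atoms are few. C1 bears one hydrogen and an ortho-fluorophenyl group, with the fluorine on the ring carbon next to the one bonded to C1. C2 bears one hydrogen, and C8 bears two hydrogens, which it keeps as the terminal methylene of the vinyl group in the product. C7 bears the trichloromethyl group on both sides of the reaction, and N4 bears one hydrogen on both sides. O5 carries no substituent of its own: it lies within the chain in the reactant and is the carbonyl oxygen in the product. In the product C1 is a stereocentre, bonded to hydrogen, the aryl group, N4 and C2.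

Energies are electronic, at B3LYP-D3(BJ)/def2-SVP in the gas phase, counted from the minimum at the reactant end of the path; how far a bond has come means the share made of its change in Wiberg bond order between the path's two ends. The step has a barrier of 28.7 kcal/mol and a reaction energy of -14.0 kcal/mol. At the saddle point N4-C1 measures 2.25 Å (bond order 0.26) and O5-C8 measures 2.06 Å (bond order 0.31). 46%: so far, on the mean, the two forming and breaking bonds have come at the saddle point; over 221 steps of the class, computed alike, the median is 44%, and the middle eight tenths run from 41% to 47%: this step lies at the upper edge of that span, within a point of its end. Up to a reaction energy of -20.4 kcal/mol, their median, these steps make up the more downhill half, with saddle points at a median of 43%; the other half at 46%: 3 points apart, the more downhill half the less far along, but step by step the tie is weak (a correlation of +0.46 between reaction energy and progress; under +0.50): in this class the two halves do not part clearly; this step is of the less downhill half. Beside two other classes computed alike, from the most downhill on, each with its median reaction energy and the median of how far the bonds have come at its saddle points: an oxidation of a sulfide or thiophene at sulfur by a peracid, 80 steps: -41.9 kcal/mol, 26%; this step's class, 221 steps: -20.4 kcal/mol, 44%; a four-centre elimination of a hydrogen halide, 60 steps: +14.1 kcal/mol, 50%. Of every 100 steps of this step's class 0 have the bond in N4-C1's place further along at the saddle point, 94 the one in O5-C8's place, and in 6 the two are level or no call can be made; in this step O5-C8 is the further along. Within 3 points of the median of this step's class: there lie eight of ten or more of its steps, and so much a next step of the class has to allow for. At the more reliable ωB97M-V/def2-TZVP the median reaction energy for the oxidation of a sulfide or thiophene at sulfur by a peracid would be about -52 kcal/mol in place of -41.9 kcal/mol.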